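`FC[CH:4]=[O+:2][BH3-:5]`

A: Start with the left side as drawn. C4 carries one hydrogen and a fluoromethyl group and is double-bonded to O2. O2 bears a positive formal charge and is bonded to B5, which bears a negative formal charge and three hydrogens, among them H5.

B: Write the step out.

A: As drawn: `FC[CH:4]=[O+:2][BH3-:5]>>FC[CH2:4][O:2][BH2:5]`.

B: Which bonds change in the drawing?

A: The new bond H5-C4 forms, B5-H5 breaks, and C4-O2 drops to a single bond. As drawn, from left to right, this step is a hydride shift from boron to carbon in the Lewis adduct of a borane and a carbonyl compound.

B: What did the structures promise before any calculation?

A: The forecaster reasoned that the fluoromethyl group would make C4 more positive and that this would lower the barrier. It also thought that the same group would weaken the dative bond in the reactant. It pictured H5 swinging over to C4, and it judged the crossing easy.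

B: And the energy of the whole step?

A: The forecaster reasoned that the product would gain a carbon-hydrogen bond and a strong covalent boron-oxygen bond in exchange for a carbon-oxygen pi bond and a boron-hydrogen bond. It also thought that the charge separation of the adduct would vanish. It concluded that the step would be strongly downhill.

B: Then fix the convention and give me the climb.

A: The level is ωB97M-V/def2-TZVP//B3LYP-D3(BJ)/def2-SVP in the gas phase and the energies are given in electronic energy, unless something else is named; a barrier is counted from the reactant at its lowest located minimum. The calculation finds a 14.0 kcal/mol barrier in electronic energy above the reactant at its lowest located minimum at ωB97M-V/def2-TZVP//B3LYP-D3(BJ)/def2-SVP in the gas phase. The blind forecast of 7.0 kcal/mol for the barrier in electronic energy above the reactant at its lowest located minimum at ωB97M-V/def2-TZVP//B3LYP-D3(BJ)/def2-SVP in the gas phase came out 7.0 kcal/mol too low.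

B: That is the bare electronic number. What comes next?

A: Zero-point energy is the vibrational energy that a molecule retains even in its lowest vibrational state. Counting it gives a 13.1 kcal/mol barrier in electronic energy with zero-point energy above the reactant at its lowest located minimum at ωB97M-V/def2-TZVP//B3LYP-D3(BJ)/def2-SVP in the gas phase. Going from electronic energy to electronic energy with zero-point energy at B3LYP-D3(BJ)/def2-SVP in the gas phase moves the barrier, counted from the reactant at its lowest located minimum, by 0.9 kcal/mol, which counts as about the same.

B: Enthalpy?

A: Here the saddle point stands at a 12.9 kcal/mol barrier in enthalpy above the reactant at its lowest located minimum at ωB97M-V/def2-TZVP//B3LYP-D3(BJ)/def2-SVP in the gas phase. Going from electronic energy to enthalpy at B3LYP-D3(BJ)/def2-SVP in the gas phase lowers the barrier, counted from the reactant at its lowest located minimum, by 1.1 kcal/mol.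

B: And free energy?

A: The harmonic treatment yields a 13.1 kcal/mol barrier in free energy (harmonic, 1 atm) above the reactant at its lowest located minimum at ωB97M-V/def2-TZVP//B3LYP-D3(BJ)/def2-SVP in the gas phase. Going from electronic energy to free energy (harmonic, 1 atm) at B3LYP-D3(BJ)/def2-SVP in the gas phase moves the barrier, counted from the reactant at its lowest located minimum, by 0.9 kcal/mol, which counts as about the same.

B: What about the low modes?

A: Their separate treatment yields a 13.2 kcal/mol barrier in free energy (low modes after Grimme, 1 atm) above the reactant at its lowest located minimum at ωB97M-V/def2-TZVP//B3LYP-D3(BJ)/def2-SVP in the gas phase. Going from electronic energy to free energy (low modes after Grimme, 1 atm) at B3LYP-D3(BJ)/def2-SVP in the gas phase moves the barrier, counted from the reactant at its lowest located minimum, by 0.8 kcal/mol, which counts as about the same.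

B: The standard state?

A: The other standard state gives a 13.1 kcal/mol barrier in free energy (harmonic, 1 M) above the reactant at its lowest located minimum at ωB97M-V/def2-TZVP//B3LYP-D3(BJ)/def2-SVP in the gas phase and a 13.2 kcal/mol barrier in free energy (low modes after Grimme, 1 M) above the reactant at its lowest located minimum at ωB97M-V/def2-TZVP//B3LYP-D3(BJ)/def2-SVP in the gas phase.

B: Now keep the geometries and vary the level.

A: On the geometries optimised at B3LYP-D3(BJ)/def2-SVP, the saddle point's and those of the minima on both sides, the barrier in electronic energy above the reactant at its lowest located minimum in the gas phase comes to 15.5 kcal/mol at B3LYP-D3(BJ)/def2-SVP, 14.2 kcal/mol at B3LYP-D3(BJ)/def2-TZVP, 15.5 kcal/mol at M06-2X/6-31G(d), 14.6 kcal/mol at M06-2X/def2-TZVP and 14.0 kcal/mol at ωB97M-V/def2-TZVP. Set against the geometry's own level, in electronic energy in the gas phase, the change from B3LYP-D3(BJ)/def2-SVP to B3LYP-D3(BJ)/def2-TZVP//B3LYP-D3(BJ)/def2-SVP lowers the barrier, counted from the reactant at its lowest located minimum, by 1.3 kcal/mol. In electronic energy in the gas phase, the change from B3LYP-D3(BJ)/def2-SVP to M06-2X/6-31G(d)//B3LYP-D3(BJ)/def2-SVP moves the barrier, counted from the reactant at its lowest located minimum, by 0.0 kcal/mol, which counts as about the same. In electronic energy in the gas phase, the change from B3LYP-D3(BJ)/def2-SVP to M06-2X/def2-TZVP//B3LYP-D3(BJ)/def2-SVP moves the barrier, counted from the reactant at its lowest located minimum, by 0.9 kcal/mol, which counts as about the same.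

B: Where does the step lead?

A: The path reaches a -42.5 kcal/mol reaction energy in electronic energy between the minima at the two ends of the path at ωB97M-V/def2-TZVP//B3LYP-D3(BJ)/def2-SVP in the gas phase. The geometry's own level has a -42.3 kcal/mol reaction energy in electronic energy between the minima at the two ends of the path at B3LYP-D3(BJ)/def2-SVP in the gas phase. The step also shows a -42.6 kcal/mol reaction energy in electronic energy between the separate, relaxed molecules of the two sides at ωB97M-V/def2-TZVP//B3LYP-D3(BJ)/def2-SVP in the gas phase. The blind forecast of -40.0 kcal/mol for the reaction energy in electronic energy between the separate, relaxed molecules of the two sides at ωB97M-V/def2-TZVP//B3LYP-D3(BJ)/def2-SVP in the gas phase came out 2.6 kcal/mol too high.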